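Start with the drawing and see what sits on and around the reacting atoms: `FC(F)(F)[C:8]1=[C:10](Cc2ccccc2)[C:9](=[O:5])[C:6](=[O:7])[O:1]1>>[O+:7]#[C-:6].FC(F)(F)[C:8](=[O:1])[C:10](Cc1ccccc1)=[C:9]=[O:5]`. The reactant has a five-membered ring. C6 carries the carbonyl oxygen O7 and sits between O1 and C9. C9 is a carbonyl carbon too, with O5 on it. C8 bears the trifluoromethyl group, C10 bears the benzyl group, and a ring double bond joins those two carbons. As drawn, from left to right, this step is a loss of carbon monoxide from a furan-2,3-dione to an alpha-oxoketene.

What must happen to the bonds, then? O1-C6 breaks and C6-C9 breaks, and C6 leaves with O7. In the drawn products O1-C8 rises to a double bond, C9-C10 rises to a double bond, C6-O7 rises to a triple bond, and C10-C8 drops to a single bond.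

Which of the two bonds at C6 should give way first? The forecaster reasoned that O1-C6 would be comparatively strong, with partial double-bond character from the oxygen lone pair. The forecaster argued that C6-C9 would be weak because it joined two carbonyl carbons. C6-C9 was expected to stretch first, and O1 was expected to release C6 only after that. The forecaster reasoned that one bond would be largely broken before the other began to go. The path would then run in two stages, with the transition state central. The forecaster guessed a value for the barrier too.

Now walk the path yourself. Barriers are counted from the minimum at the reactant end of the path; unless something else is named they are given in electronic energy, in the gas phase, at B3LYP-D3(BJ)/def2-SVP. By bond order is meant the Wiberg bond order in the IAO basis. Keep your eye on O1-C6 and C6-C9: at 24% of the stretch of the path in which the bonds change the electronic energy at B3LYP-D3(BJ)/def2-SVP in the gas phase is 22.0 kcal/mol above the minimum at the reactant end of the path, with O1-C6 at 1.84 Å (bond order 0.47), C6-C9 at 1.72 Å (0.73).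

Where does the transition state lie? The transition state lies at 50% of the stretch of the path in which the bonds change. How high is it? The calculation gives a barrier in electronic energy above the minimum at the reactant end of the path at ωB97M-V/def2-TZVP//B3LYP-D3(BJ)/def2-SVP in the gas phase that comes to 29.8 kcal/mol. Beside it stands a barrier in electronic energy above the minimum at the reactant end of the path at B3LYP-D3(BJ)/def2-SVP in the gas phase that comes to 30.0 kcal/mol. The blind forecast of 32.0 kcal/mol for the barrier in electronic energy above the minimum at the reactant end of the path at B3LYP-D3(BJ)/def2-SVP in the gas phase was 2.0 kcal/mol too high, which counts as a hit.

And how far have the bonds come at that point? The blind forecast that the transition state would be central does not hold: judged by how far the bond changes have come at the transition state, 69% on average (under 40% early, over 60% late), the transition state is late; the per cent of the stretch says where it lies on the way, which is another measure.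

Do the two bonds change together or one after the other? O1-C6 reaches half of its change at 23% of the stretch of the path in which the bonds change, and C6-C9 reaches half of its change at 45% of that stretch. O1-C6 is further along than C6-C9 at the transition state. On the sequence, the blind forecast that C6-C9 would change before O1-C6 along the path does not hold: along the path C6-C9 lags behind O1-C6. The forecast that the path would run in two stages does not hold: along the path the bonds change in one stage.

Now look at O1-C6 and C6-C9 again: at 74% of the stretch of the path in which the bonds change the electronic energy at B3LYP-D3(BJ)/def2-SVP in the gas phase is 28.1 kcal/mol above the minimum at the reactant end of the path, with O1-C6 at 2.34 Å (bond order 0.10), C6-C9 at 2.39 Å (0.14). The point at 74% of that stretch is not the path's end: its energy stands 9.8 kcal/mol above the minimum at the product end of the path. The step carries a reaction energy of 18.3 kcal/mol in electronic energy between the minima at the two ends of the path at B3LYP-D3(BJ)/def2-SVP in the gas phase.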